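`Fc1ccccc1[C:8]#[N+:2][S-:3].[CH2:1]=[CH2:9]`

You asked: how much does the group on C8 change the barrier when a nitrile sulfide adds to ethylene?

Let us start with the drawings and with what sits on the reacting atoms. Take the 2-fluorophenyl member, `Fc1ccccc1[C:8]#[N+:2][S-:3].[CH2:1]=[CH2:9]>>Fc1ccccc1[C:8]1=[N:2][S:3][CH2:9][CH2:1]1`. The nitrile sulfide is a chain of three atoms, with C8 at one end, N2 in the middle and S3 at the other end. A positive formal charge is drawn on N2 and a negative one on S3. C8 alone carries a group. The ethylene partner, `[CH2:1]=[CH2:9]`, has two equal methylene ends, C1 and C9, and these bear hydrogens and nothing else.

Two bonds form: C8-C1 and S3-C9. C1-C9 drops to a single bond, and C8-N2, drawn triple in the reactant, is drawn double in the product. The product, `Fc1ccccc1C1=NSCC1`, is a five-membered ring holding one nitrogen and one sulfur. The varied group stays on the ring carbon that is double-bonded to the nitrogen.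

That group is the one thing that differs, and the four partners fall into two pairs. In `Fc1ccccc1[C:8]#[N+:2][S-:3]` and `[S-:3][N+:2]#[C:8]c1ccc(Cl)cc1` a benzene ring is bonded directly to C8. The 2-fluorophenyl member has its fluorine on the ring carbon next to the point of attachment, and the 4-chlorophenyl member has its chlorine on the ring carbon opposite that point. In `CCC[C:8]#[N+:2][S-:3]` and `COC(=O)C[C:8]#[N+:2][S-:3]` a saturated methylene carbon is bonded to C8. The propyl member continues from there as a plain chain of three carbons in all, and the (methoxycarbonyl)methyl member continues with an ester group, one carbon removed from C8. No bond inside the group forms or breaks in any member.

What would you predict with these drawings alone in hand? Here is how a forecaster reasoned from the structures. The forecaster reasoned that nothing in the propyl group would delocalize the charges of the reactant, so that member should reach the transition state most easily and have the lowest barrier. The forecaster argued that the ester of the (methoxycarbonyl)methyl group could not conjugate through the saturated carbon, but its inductive pull should cost a small amount of barrier relative to propyl. The forecaster expected that both aryl members would have higher barriers than these two. It reasoned that the benzene ring would conjugate directly with the reactant and stabilize it, and that part of this stabilization would be given up at the transition state. The forecaster thought that the ring of the 4-chlorophenyl member would lie coplanar and conjugate fully, so it should have the largest stabilization to lose. The forecaster reasoned that the fluorine of the 2-fluorophenyl group would encourage a twist while the new bond formed, and that this twist would place that member slightly below the 4-chlorophenyl member.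

Let us turn to the calculation. The level is ωB97M-V/def2-TZVP//B3LYP-D3(BJ)/def2-SVP in the gas phase and the energies are given in electronic energy, unless something else is named; a barrier is counted from the separated molecules. The blind forecast that the barriers would rise in the order the propyl member, the (methoxycarbonyl)methyl member, the 2-fluorophenyl member and the 4-chlorophenyl member stays open: the calculation does not settle it: in rising order of the barrier in electronic energy above the separated molecules at ωB97M-V/def2-TZVP//B3LYP-D3(BJ)/def2-SVP in the gas phase: the (methoxycarbonyl)methyl member, 7.9 kcal/mol, and the 4-chlorophenyl member, 7.9 kcal/mol, and the 2-fluorophenyl member, 8.1 kcal/mol, and the propyl member, 8.5 kcal/mol, about the same. The calculation gives a range of 0.6 kcal/mol between the lowest and the highest value of the barrier in electronic energy above the separated molecules at ωB97M-V/def2-TZVP//B3LYP-D3(BJ)/def2-SVP in the gas phase in the series.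

What else changes from member to member? Begin with the energy of the whole reaction. In rising order of the reaction energy in electronic energy between the separate, relaxed molecules of the two sides at ωB97M-V/def2-TZVP//B3LYP-D3(BJ)/def2-SVP in the gas phase: the (methoxycarbonyl)methyl member, -56.0 kcal/mol; the 4-chlorophenyl member, -53.9 kcal/mol, and the 2-fluorophenyl member, -53.8 kcal/mol, about the same; the propyl member, -51.2 kcal/mol.

Next comes the transition state, and a word on conventions helps here: charges are IAO charges and bond orders are Wiberg bond orders in the IAO basis, at B3LYP-D3(BJ)/def2-SVP. On its position along the path, the transition state is early in all four members. How long are the two forming bonds at that point? The two members with a benzene ring on C8 have lengths of 2.27 Å for C8-C1 and 2.73 Å for S3-C9 at the transition state of the 2-fluorophenyl member and lengths of 2.28 Å for C8-C1 and 2.76 Å for S3-C9 at the transition state of the 4-chlorophenyl member. The two members with a methylene carbon on C8 have lengths of 2.25 Å for C8-C1 and 2.78 Å for S3-C9 at the transition state of the propyl member and lengths of 2.26 Å for C8-C1 and 2.79 Å for S3-C9 at the transition state of the (methoxycarbonyl)methyl member. C8-C1 and S3-C9 are about equally far along at the transition state of the propyl member, and at the transition state of the (methoxycarbonyl)methyl member, C8-C1 and S3-C9 are about equally far along.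

Now the charges, one atom at a time, beginning with S3. In rising order of the charge on S3 at the transition state: the propyl member, -0.01 e, and the (methoxycarbonyl)methyl member, 0.01 e, about the same; the 4-chlorophenyl member, 0.04 e, and the 2-fluorophenyl member, 0.06 e, about the same. The atom bearing the varied group carries a charge of 0.10 e on C8 at the transition state of the 2-fluorophenyl member and a charge of 0.10 e on C8 at the transition state of the 4-chlorophenyl member. The propyl and (methoxycarbonyl)methyl members have a charge of 0.12 e on C8 at the transition state of the propyl member and a charge of 0.12 e on C8 at the transition state of the (methoxycarbonyl)methyl member.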